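In `C=[CH:1][NH:9]/[CH:2]=[N:7]/C>>[H]/[N:9]=[CH:2]/[N:7](C)[CH:1]=C`, C1-N7 has to be made and N9-C1 has to be broken. In this step a carbon-nitrogen bond forms, a carbon-nitrogen bond breaks, a carbon-nitrogen single bond becomes a double bond and a carbon-nitrogen double bond becomes a single bond; the steps of its class, steps that start from one molecule, taken from two public data sets and computed anew, all share this pattern of bonds between the same elements. Membership goes by the changing bonds and by which of them share an atom, not by what else the molecule bears; the largest member has 9 non-hydrogen atoms. The reactant is an open-chain amidine. C2 bears one hydrogen, a single bond to N9 and a double bond to N7. N9 bears one hydrogen and links C2 to C1. N7 bears a methyl group and no hydrogen. C1 is the inner carbon of a vinyl group: it bears one hydrogen and a double bond to a methylene end. Two atoms, N9 and C2, stand between C1 and N7 in the drawing. The vinyl group is what changes its nitrogen, from N9 to N7, and the step leads from one molecule to an isomer of it. At the saddle point the reacting atoms C1, N9, C2 and N7 form a ring of four atoms. In the product N9-C2 rises to a double bond and C2-N7 drops to a single bond. N9 now bears C2 and one hydrogen as an imine nitrogen, while N7 bears the methyl group, C2 and the vinyl group through C1. Both barriers are electronic energies in the gas phase, counted from the minimum at the reactant end of the path, on geometries from B3LYP-D3(BJ)/def2-SVP. Between B3LYP/def2-SVP and B3LYP-D3(BJ)/def2-SVP this step's barrier moves by -0.1 kcal/mol: from 63.4 kcal/mol to 63.3 kcal/mol. Of its class 83 steps are computed alike: for them that move has a median of 0.0 kcal/mol, and eight of ten lie between -0.8 kcal/mol and +0.7 kcal/mol: this step lies inside that span. A small median move, 0.0 kcal/mol: the allowance is what to mind; for a next step computed alike expect the barrier at B3LYP-D3(BJ)/def2-SVP within 0.8 kcal/mol of its barrier at B3LYP/def2-SVP plus the class's median: in the class itself that held for eight of ten or more of the steps. This step's own barriers, 63.4 kcal/mol at B3LYP/def2-SVP and 63.3 kcal/mol at B3LYP-D3(BJ)/def2-SVP, differ by 0.1 kcal/mol; with the median added the sum reads 63.4 kcal/mol and misses by 0.1 kcal/mol: within the allowance. This step belongs to the 83 steps counted.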